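`O=c1o[c:1](-c2ccccc2)[cH:6][cH:5][cH:7]1.[CH:4]#[CH:2]>>O=C1O[C@@:1]2(c3ccccc3)[CH:6]=[CH:5][C@@H:7]1[CH:4]=[CH:2]2`

`O=c1o[c:1](-c2ccccc2)[cH:6][cH:5][cH:7]1.OC[C:2]#[CH:4]>>O=C1O[C@:1]2(c3ccccc3)[CH:6]=[CH:5][C@H:7]1[CH:4]=[C:2]2CO`

Each of the two reactions drawn here, read from left to right, is a Diels-Alder reaction of a 2-pyrone with an alkyne.

The single change between the two structures sits on the alkyne: on C2 the hydrogen member has a hydrogen atom, and the hydroxymethyl member has a hydroxymethyl group. The other molecule is the same in both, a pyrone bearing a phenyl group. This pyrone is a six-membered ring of five carbons and one oxygen, with a carbonyl group beside that oxygen. The ring oxygen is joined to C1, which also carries the phenyl group; from C1 the ring runs on through C6 and C5 to C7, and C7 is joined to the carbonyl carbon. The alkyne of the hydrogen member is acetylene, and that of the hydroxymethyl member is propargyl alcohol; in each, C4 carries a hydrogen atom and is triple-bonded to C2.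

In both reactions two new bonds form: C7-C4 and C1-C2. No bond breaks as drawn. C7-C5 and C6-C1 drop to single bonds, C5-C6 rises to a double bond, and C4-C2 goes from a triple to a double bond. The hydroxymethyl group sits directly on a reacting atom: C2 gains a bond to C1, the carbon that bears the phenyl group. Each product is a bridged bicyclic lactone. C1 and C7 are its bridgeheads, linked by three bridges: one through the ring oxygen and the carbonyl carbon, one through C6 and C5, and one through C2 and C4. The product of the hydroxymethyl member keeps its group on C2.

Each structure is optimised at B3LYP-D3(BJ)/def2-SVP, and the harmonic frequencies are computed on it at the same level; the numbers compared are barriers at B3LYP-D3(BJ)/def2-SVP in the gas phase; either member's barrier starts from the separated molecules; a gap is called only where it is larger than 1.0 kcal/mol; to get the zero-point-corrected energy, the harmonic vibrations' zero-point energy is added to the electronic energy.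

The hydrogen member comes to a barrier of 19.8 kcal/mol in electronic energy, the hydroxymethyl member to one of 17.9 kcal/mol: the two lie 1.9 kcal/mol apart, and the hydroxymethyl member has the lower barrier.

In the zero-point-corrected energy, the hydrogen member has a barrier of 20.7 kcal/mol and the hydroxymethyl member one of 18.7 kcal/mol, a gap of 2.0 kcal/mol with the hydroxymethyl member as the lower.

The barriers move by +0.9 kcal/mol for the hydrogen member and by +0.8 kcal/mol for the hydroxymethyl member between electronic energy and the zero-point-corrected energy; taken as the hydroxymethyl member's barrier less the hydrogen member's, the gap is -1.9 kcal/mol in electronic energy and -2.0 kcal/mol in the zero-point-corrected energy, a move of 0.1 kcal/mol.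

For the 533 pairs counted in this class, which 315 reactions make up, the sizes of the moves have these medians: 0.7 kcal/mol for a barrier, 0.2 kcal/mol for a gap; for eight of ten gaps the move is 0.3 kcal/mol or less; 344 of the pairs have a gap that is called in electronic energy: in the zero-point-corrected energy the order is kept in 336 of these, turned round in none and too close to call in 8; this pair is among those counted.

Where a further pair of the class comes in, take the gap in electronic energy as the estimate of the gap in the zero-point-corrected energy, usually to within 0.3 kcal/mol; a barrier by itself moves by 0.7 kcal/mol in the median, at least twice as far as a gap (0.2 kcal/mol); how true the harmonic treatment is lies outside these numbers.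

Here the gap moves by 0.1 kcal/mol, which is within the allowance of 0.3 kcal/mol; and the order stands: the lower barrier is the hydroxymethyl member's in electronic energy and in the zero-point-corrected energy.

How often such an estimate holds was counted on some computed cases of the class; for further cases it may hold less often.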